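How high is the barrier of this step, when one saddle point can be quoted as several different numbers?

Start from the drawing, `Clc1cccc(-c2ccc([C:10]3=[CH:7][C:9](=[O:8])[C:5](=[O:2])[O:3]3)cc2)c1>>Clc1cccc(-c2ccc([C:10]([CH:7]=[C:9]=[O:8])=[O:3])cc2)c1.[C-:5]#[O+:2]`, and from what sits around the reacting atoms. The reactant holds a five-membered ring. C5 carries the carbonyl oxygen O2 and stands between the ring oxygen O3 and C9. C9 carries a second carbonyl oxygen, O8. C7 bears one hydrogen, and C10 carries the biphenyl group with its remote chlorine. On the way to the right side, O3-C5 and C5-C9 break, C7-C10 drops to a single bond, O3-C10 and C7-C9 rise to double bonds, and O2-C5 rises to a triple bond.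

The step drawn here, read from left to right, is a loss of carbon monoxide from a furan-2,3-dione to an alpha-oxoketene.

From the structures alone, one would expect a single transition state. The forecaster reasoned that C5 was already carbonyl-like and ready to leave. It reasoned that the strong triple bond of carbon monoxide would pay back much of the cost of the two broken sigma bonds. The forecaster expected the aryl ketone and the ketene to be delocalized into the biphenyl. It still expected the exchange of bonds to be uphill on electronic energy alone.

Now we need a convention for the numbers. The level is ωB97M-V/def2-TZVP//B3LYP-D3(BJ)/def2-SVP in the gas phase and the energies are given in electronic energy, unless something else is named; a barrier is counted from the reactant at its lowest located minimum.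

For this saddle point the calculation gives a 28.1 kcal/mol barrier in electronic energy above the reactant at its lowest located minimum at ωB97M-V/def2-TZVP//B3LYP-D3(BJ)/def2-SVP in the gas phase. As for the height of that saddle point, the blind forecast of 32.0 kcal/mol for the barrier in electronic energy above the reactant at its lowest located minimum at ωB97M-V/def2-TZVP//B3LYP-D3(BJ)/def2-SVP in the gas phase came out 3.9 kcal/mol too high.

Next, hold the geometries and change the method. Keeping the structures of the saddle point and of the minima on both sides as B3LYP-D3(BJ)/def2-SVP gave them, the barrier in electronic energy above the reactant at its lowest located minimum in the gas phase is 28.6 kcal/mol at B3LYP-D3(BJ)/def2-SVP, 31.0 kcal/mol at M06-2X/6-31G(d), 29.4 kcal/mol at ωB97X-D/6-311+G(d,p), 30.1 kcal/mol at ωB97X-D/def2-TZVP and 28.1 kcal/mol at ωB97M-V/def2-TZVP.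

Each shift below is read against the method that made the geometries. In electronic energy in the gas phase, the change from B3LYP-D3(BJ)/def2-SVP to M06-2X/6-31G(d)//B3LYP-D3(BJ)/def2-SVP raises the barrier, counted from the reactant at its lowest located minimum, by 2.4 kcal/mol. In the second comparison, in electronic energy in the gas phase, the change from B3LYP-D3(BJ)/def2-SVP to ωB97X-D/6-311+G(d,p)//B3LYP-D3(BJ)/def2-SVP moves the barrier, counted from the reactant at its lowest located minimum, by 0.8 kcal/mol, which counts as about the same. And in the third, in electronic energy in the gas phase, the change from B3LYP-D3(BJ)/def2-SVP to ωB97X-D/def2-TZVP//B3LYP-D3(BJ)/def2-SVP raises the barrier, counted from the reactant at its lowest located minimum, by 1.5 kcal/mol.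

Last come the continuum models of a solvent. Take toluene: going from the gas phase to a conductor-like polarizable continuum model of toluene at B3LYP-D3(BJ)/def2-SVP, in electronic energy, raises the barrier, counted from the reactant at its lowest located minimum, by 1.9 kcal/mol. With the other model of toluene, going from the gas phase to the SMD (solvation model based on density) continuum model of toluene at B3LYP-D3(BJ)/def2-SVP, in electronic energy, raises the barrier, counted from the reactant at its lowest located minimum, by 3.0 kcal/mol. Take acetonitrile: going from the gas phase to a conductor-like polarizable continuum model of acetonitrile at B3LYP-D3(BJ)/def2-SVP, in electronic energy, raises the barrier, counted from the reactant at its lowest located minimum, by 3.6 kcal/mol. With the other model of acetonitrile, going from the gas phase to the SMD (solvation model based on density) continuum model of acetonitrile at B3LYP-D3(BJ)/def2-SVP, in electronic energy, raises the barrier, counted from the reactant at its lowest located minimum, by 4.7 kcal/mol.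

That leaves the question of where the step leads. The path ends on a reaction energy in electronic energy between the minima at the two ends of the path at ωB97M-V/def2-TZVP//B3LYP-D3(BJ)/def2-SVP in the gas phase that comes to 12.4 kcal/mol. The calculation also holds a reaction energy in electronic energy between the minima at the two ends of the path at B3LYP-D3(BJ)/def2-SVP in the gas phase that comes to 19.4 kcal/mol. The two products show a reaction energy in electronic energy between the separate, relaxed molecules of the two sides at ωB97M-V/def2-TZVP//B3LYP-D3(BJ)/def2-SVP in the gas phase that comes to 14.3 kcal/mol. The blind forecast of 8.0 kcal/mol for the reaction energy in electronic energy between the separate, relaxed molecules of the two sides at ωB97M-V/def2-TZVP//B3LYP-D3(BJ)/def2-SVP in the gas phase came out 6.3 kcal/mol too low.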